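Let us begin with what sits around the reacting atoms in `c1(ccc(o1)C[N:7](Cc1oc(-c2cccnc2)cc1)CCC[CH2:2][Br:4])-c1cccnc1>>[Br-:4].n1cc(ccc1)-c1oc(C[N+:7]2(CCC[CH2:2]2)Cc2ccc(-c3cccnc3)o2)cc1`. N7 carries three carbon groups. Two of them are identical arms, each a methylene joined to a furan ring that bears a pyridine ring. The third is the four-carbon chain, and three methylene groups link N7 to C2. C2 is the terminal methylene of that chain, and it bears Br4.

In kind, the step is a displacement of bromide by an amine of the same chain, which closes a ring.

On the board, C2-N7 forms and Br4-C2 breaks. The drawn product has a five-membered ring with a formal positive charge, and bromide stands apart as an anion.

What would we predict from these structures alone? The forecaster reasoned that a neutral molecule turning into an ion pair should pay for separating its charges. It also reasoned that a good leaving group and a primary carbon should lower the cost. The forecaster thought that the short tether should help the closure. The forecaster judged that the large arms should help to support the separated charges. The forecaster pictured the bromide pulled well away before the new bond could compensate for the charge separation. Br4-C2 would then be greatly stretched. C2-N7 should be fairly advanced and should remain longer than the final bond.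

Now let us put lengths on the board. The reactant has Br4-C2 of length 1.95 Å at the start of the path. The saddle point shows 2.00 Å for C2-N7 and 2.53 Å for Br4-C2 at the saddle. The product has C2-N7 at 1.52 Å at the path's product end.

As for the forming bond, the blind guess of 2.05 Å for C2-N7 at the saddle point ended up 0.05 Å too long. The forecast of 2.60 Å for Br4-C2 proved 0.07 Å too long.

GFN2-xTB provided the Wiberg bond orders. How far have the two bonds changed at the transition state? We read C2-N7 with a bond order of 0.35 in the transition state, beside Br4-C2 with a bond order of 0.53.

How high is the climb? The source of energies and structures is a neural network potential named OrbMol v2. The scale is gas-phase electronic energy, from the path's first minimum, where nothing else is named. For this ring closure we write down a barrier that comes to 27.3 kcal/mol. The blind guess of 22.0 kcal/mol for the barrier came out 5.3 kcal/mol too low. The path was traced from one starting conformer.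

Where does the step finish? On the board we add a reaction energy that comes to -3.6 kcal/mol from start to end of the path, where the products lie together as an ion pair. The potential aims to copy ωB97M-V/def2-TZVPD.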